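How much does the barrier of `[CH:3]#[N+:1][O-:9].COC(=O)[C:4]#[C:8]C(C)(C)C>>COC(=O)[c:4]1[cH:3][n:1][o:9][c:8]1C(C)(C)C` depend on the calculation behind it?

Two bonds have to be made, C3-C4 and O9-C8, and two triple bonds, C3-N1 and C4-C8, have to give up bond order. As drawn, from left to right, this step is a 1,3-dipolar cycloaddition of a nitrile oxide to an alkyne.

Take the nitrile oxide, `[CH:3]#[N+:1][O-:9]`, as a chain of three atoms. C3 carries one hydrogen and is joined to N1 by a triple bond. N1 carries the formal positive charge, and O9, at the other end of the chain, carries the formal negative charge.

The alkyne is `COC(=O)[C:4]#[C:8]C(C)(C)C`. Its triple bond C4-C8 has two different ends: C4 carries the methyl ester group through that group's carbonyl carbon, and C8 carries a tert-butyl group through that group's quaternary carbon. Neither alkyne carbon bears a hydrogen.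

Now pair the ends as drawn. C3, the carbon end of the nitrile oxide, meets C4, the alkyne carbon with the ester. O9, the oxygen end, meets C8, the alkyne carbon with the tert-butyl group. Both new bonds belong to the same step, and at the saddle point the reacting atoms form a ring of five atoms.

In the product, `COC(=O)[c:4]1[cH:3][n:1][o:9][c:8]1C(C)(C)C`, written with alternating bonds, C3-N1 drops to a double bond and C4-C8 drops to a double bond. What is new is a neutral five-membered isoxazole ring: C3 now bears its hydrogen within the ring, C4 the ester and C8 the tert-butyl group, and the two formal charges are gone.

Both barriers are electronic energies in the gas phase, counted from the separated molecules, on geometries from B3LYP-D3(BJ)/def2-SVP. 8.4 kcal/mol at B3LYP-D3(BJ)/def2-SVP, 11.7 kcal/mol at B3LYP-D3(BJ)/def2-TZVP: this step's barrier moves by +3.3 kcal/mol between the two. That move has a median of +2.8 kcal/mol in its class (111 steps computed alike) and runs from +2.2 kcal/mol to +3.8 kcal/mol in eight of ten: this step lies inside that span. A next step of this class computed alike: its barrier at B3LYP-D3(BJ)/def2-SVP plus the class's median, give or take 1.0 kcal/mol, is what to expect at B3LYP-D3(BJ)/def2-TZVP: it held in eight of ten or more of these steps. This step's own sum, 11.2 kcal/mol, misses its barrier at B3LYP-D3(BJ)/def2-TZVP by 0.5 kcal/mol: within the allowance; with nothing added the two barriers lie 3.3 kcal/mol apart; this step is one of the 111 steps counted.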